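How close can a forecast made from the drawn structures alone come to the barrier and the bond lengths of this step?

Let us begin with what the forecaster could see: the structures, the bonds that change, the level, the medium and the question. It could see no number from the calculation, so it had no energy, no length and no bond order. What it had was this reaction: `C1COC([c:7]2[n:6][n:4][cH:3][n:8][n:2]2)O1.C[C:5]#[CH:10]>>C[C:5]1=[CH:10][C@@H:3]2[N:4]=[N:6][C@@:7]1(C1OCCO1)[N:2]=[N:8]2`

The step drawn here, read from left to right, is a Diels-Alder reaction of an azine with an alkyne.

Partner A is `[cH:3]1[n:4][n:6][c:7](C2OCCO2)[n:2][n:8]1`, which bears N2, C3, N4, N6, C7 and N8, and partner B is `[CH:10]#[C:5]C`, which bears C5 and C10.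

Read the drawing slowly. Partner A is a six-membered ring of four nitrogens and two carbons. C7 carries an acetal group and C3 carries a hydrogen. In partner B, C5 carries the methyl group and C10 carries a hydrogen. Two bonds form, C3-C10 and C7-C5. N8-N2 and N4-N6 each rise to a double bond. C10-C5 is drawn triple on the left and double on the right.

Now follow the forecaster. The forecaster reasoned that the methyl-bearing C5 and the acetal-bearing C7 would be slow to approach each other, and it expected C7-C5 to stay clearly longer than C3-C10 at the transition state. The forecaster argued that two nitrogen-nitrogen double bonds and two strong carbon-carbon bonds would release a great deal of energy. It concluded that the transition state should come early, with both new bonds still long. The forecaster judged that an alkyne should be a somewhat poorer partner than an alkene for this ring, and it thought the acetal group should activate only mildly. From these points it guessed a figure for the barrier above the complex of the two partners.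

Now we can open the calculation and take these questions in turn, with the geometry before the energy. Start on the side where the two hydrogens sit. The optimised transition state has C3-C10 at 2.05 Å at the transition state, and the forecast of 2.15 Å for C3-C10 turned out 0.10 Å too long, which counts as a hit.

On the other side, the same structure has C7-C5 at 2.38 Å. The forecast of 2.40 Å for C7-C5 turned out 0.02 Å too long, which counts as a hit. For comparison, the finished bicycle has C3-C10 at 1.49 Å at the product end of the path and C7-C5 at 1.50 Å.

How far have the new bonds come at the saddle point? By bond order is meant the Wiberg bond order in the IAO basis, by charge the IAO charge, at B3LYP-D3(BJ)/def2-SVP. The two new bonds stand at a bond order of 0.39 for C3-C10 at the transition state and a bond order of 0.25 for C7-C5. C3-C10 has made 37% of its change in bond order, and C7-C5 has made 24% of its change in bond order. On average the two forming bonds stand at 31% of their change in bond order. The blind forecast that the transition state would be early holds: the transition state is early. The path runs in one stage.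

The old ring deserves a look as well. Its two nitrogen-nitrogen bonds show a bond order of 1.59 for N8-N2 at the transition state and a bond order of 1.58 for N4-N6. Around C3 we find a bond order of 1.23 for C3-N8 and a bond order of 1.23 for C3-N4. Around C7 we find a bond order of 1.27 for N2-C7 and a bond order of 1.27 for N6-C7.

Next, consider the frontier orbitals of the two partners. The gap from the HOMO of partner B to the LUMO of partner A at B3LYP-D3(BJ)/def2-SVP, 4.1 eV, is smaller than the gap from the HOMO of partner A to the LUMO of partner B at B3LYP-D3(BJ)/def2-SVP, 8.0 eV. The charges of the two partners belong beside those orbitals. Partner A has taken up 0.12 e of charge at the transition state, and partner B has given up 0.12 e of charge at the transition state.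

That leaves the energies, so we need to fix what they refer to. The setting, unless another is named: electronic energy, ωB97M-V/def2-TZVP//B3LYP-D3(BJ)/def2-SVP, the gas phase, with a barrier measured from the complex of the two partners. Bending each partner into its transition-state shape has a cost, and contact between the bent partners pays some of it back. The 19.5 kcal/mol of electronic energy to distort partner A, the 11.9 kcal/mol of electronic energy to distort partner B and the electronic interaction energy of -19.0 kcal/mol between them add up to the barrier of 12.4 kcal/mol in electronic energy above the separated molecules at B3LYP-D3(BJ)/def2-SVP in the gas phase.

For the whole step, the calculation arrives at a reaction energy that comes to -34.2 kcal/mol between the minima at the two ends of the path, in electronic energy at ωB97M-V/def2-TZVP//B3LYP-D3(BJ)/def2-SVP in the gas phase.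

The question you began with comes last. The computed climb to the saddle point is a barrier that comes to 23.9 kcal/mol above the complex of the two partners, in electronic energy at ωB97M-V/def2-TZVP//B3LYP-D3(BJ)/def2-SVP in the gas phase. The blind forecast of 21.0 kcal/mol for the barrier in electronic energy above the complex of the two partners at ωB97M-V/def2-TZVP//B3LYP-D3(BJ)/def2-SVP in the gas phase turned out 2.9 kcal/mol too low.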